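A: Read the drawing: `CCOc1cc2c(c[c:4]1[Cl:6])nc(SCCn1ccnc1)n2C.C[S-:7]>>CCOc1cc2c(c[c:4]1[S:7]C)nc(SCCn1ccnc1)n2C.[Cl-:6]`. C4 bears Cl6, one ring neighbour of C4 bears the ethoxy group, and the other bears a hydrogen. S7 is the anionic sulfur of the methanethiolate, with a methyl group on it.

B: Which bonds change?

A: C4-S7 forms and C4-Cl6 breaks. In kind, the step is an attack of an anionic nucleophile on an aromatic carbon that bears a halogen.

B: What would one expect from the structures alone?

A: The forecaster judged the ring poorly activated. It reasoned that no nitro or cyano group was there to hold negative charge. It argued that the ethoxy group would push electrons into the ring. The forecaster concluded that no real intermediate would form, with S7 arriving as Cl6 leaves in one concerted act.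

B: And the height of the barrier?

A: The forecaster thought sulfur a soft and only moderately basic nucleophile. It assumed that the bare anion would sit in a stabilising well near polarised hydrogens, and that climbing out of that well would raise the barrier.

B: The geometry at the saddle point?

A: The forecaster pictured both bonds as stretched, and it expected the two distances to be alike.

B: Now the transition state itself.

A: The optimised structure has 2.23 Å for C4-S7 and 1.84 Å for C4-Cl6 at the transition state. The reactant shows a C4-Cl6 distance of 1.74 Å at the reactant end of the path, and the product shows a C4-S7 distance of 1.77 Å at the product end of the path. The blind forecast of 2.20 Å for C4-S7 at the transition state turned out 0.03 Å too short. For the bond to chlorine, the forecast of 2.17 Å for C4-Cl6 turned out 0.33 Å too long.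

B: How far has each bond changed there?

A: GFN2-xTB supplied the Wiberg bond orders and the charges. The calculation finds a C4-S7 bond order of 0.47 at the transition state beside a C4-Cl6 bond order of 0.86.

B: Which partner gives electrons?

A: The methanethiolate has given up charge at the transition state, and the substrate has taken up charge at the transition state.

B: How high is the climb, then?

A: OrbMol v2, a neural network potential, gave the geometries and energies. The zero is the complex of the two partners, the scale gas-phase electronic energy, save where noted. The computed climb comes out as a barrier of 34.0 kcal/mol. On that height, the blind forecast of 30.0 kcal/mol for the barrier turned out 4.0 kcal/mol too low. Only one starting conformer was followed.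

B: And where does the step finish?

A: Next comes a -34.0 kcal/mol reaction energy between the minima at the two ends of the path, where the products lie together as one complex. The potential was trained to reproduce ωB97M-V/def2-TZVPD results. A fit to DFT on like steps lowered the energy of the saddle point by three tenths of a kcal/mol.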